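`CO[C@@H:8]1[C:1](=O)[CH:2]=[C:3]1C1CCCC1`

A: C1-C8 has to break in `CO[C@@H:8]1[C:1](=O)[CH:2]=[C:3]1C1CCCC1>>CO/[CH:8]=[C:3](\C1CCCC1)[CH:2]=[C:1]=O`, and no bond forms between atoms that were apart.

B: And the other three bonds of the ring?

A: C1-C2 rises to a double bond, C3-C8 rises to a double bond, and C2-C3 drops to a single bond. The ring as drawn has four atoms, C1, C2, C3 and C8. The carbonyl oxygen stands on C1, the methoxy group on C8 and the cyclopentyl group on C3.

B: What is left of that ring on the right-hand side?

A: An open chain. It runs from C8 through C3 and C2 to C1, and the oxygen on C1 closes it off. The methoxy group stays on C8, and the cyclopentyl group stays on C3.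

B: Give the step its name.

A: The step drawn here, read from left to right, is an electrocyclic ring opening of a cyclobutenone to a vinylketene.

B: Where do the structures for the energies come from?

A: The saddle point and the minima on both sides were optimised at B3LYP-D3(BJ)/def2-SVP. Every other level is a single point on those structures.

B: Then three questions are open. How high is the barrier where the structures were optimised? What does each other level give for this saddle point? How far does each of those numbers stand from the first?

A: The convention comes before any number: unless something else is named, an energy here is an electronic energy at B3LYP-D3(BJ)/def2-SVP in the gas phase, and a barrier is counted from the reactant at its lowest located minimum. For the optimised saddle point, the calculation finds a barrier in electronic energy above the reactant at its lowest located minimum at B3LYP-D3(BJ)/def2-SVP in the gas phase that comes to 23.7 kcal/mol.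

B: Keep to one name at a time. What about B3LYP-D3(BJ)/6-31G(d)?

A: There the saddle point carries a barrier in electronic energy above the reactant at its lowest located minimum at B3LYP-D3(BJ)/6-31G(d)//B3LYP-D3(BJ)/def2-SVP in the gas phase that comes to 24.3 kcal/mol.

B: Now the next pair of levels, the smaller basis set to start with.

A: That one brings a barrier in electronic energy above the reactant at its lowest located minimum at PBE0-D3(BJ)/def2-SVP//B3LYP-D3(BJ)/def2-SVP in the gas phase that comes to 26.0 kcal/mol. Its partner brings a barrier in electronic energy above the reactant at its lowest located minimum at PBE0-D3(BJ)/def2-TZVP//B3LYP-D3(BJ)/def2-SVP in the gas phase that comes to 24.2 kcal/mol.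

B: One name remains.

A: For that one the saddle point carries a barrier in electronic energy above the reactant at its lowest located minimum at ωB97X-D/def2-TZVP//B3LYP-D3(BJ)/def2-SVP in the gas phase that comes to 26.5 kcal/mol.

B: What about the two ends of the step, `CO[C@@H]1C(=O)C=C1C1CCCC1` and `CO/C=C(/C=C=O)C1CCCC1`?

A: The step has a reaction energy in electronic energy between the separate, relaxed molecules of the two sides at B3LYP-D3(BJ)/def2-SVP in the gas phase that comes to -1.2 kcal/mol. In the same sequence of levels come a reaction energy in electronic energy between the separate, relaxed molecules of the two sides at B3LYP-D3(BJ)/6-31G(d)//B3LYP-D3(BJ)/def2-SVP in the gas phase that comes to 0.8 kcal/mol and a reaction energy in electronic energy between the separate, relaxed molecules of the two sides at PBE0-D3(BJ)/def2-SVP//B3LYP-D3(BJ)/def2-SVP in the gas phase that comes to 3.2 kcal/mol. Then come a reaction energy in electronic energy between the separate, relaxed molecules of the two sides at PBE0-D3(BJ)/def2-TZVP//B3LYP-D3(BJ)/def2-SVP in the gas phase that comes to 1.9 kcal/mol and a reaction energy in electronic energy between the separate, relaxed molecules of the two sides at ωB97X-D/def2-TZVP//B3LYP-D3(BJ)/def2-SVP in the gas phase that comes to 2.0 kcal/mol.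

B: Back to the saddle point. Set each level against the one of the optimisation, in the sequence we used.

A: In electronic energy in the gas phase, the change from B3LYP-D3(BJ)/def2-SVP to B3LYP-D3(BJ)/6-31G(d)//B3LYP-D3(BJ)/def2-SVP moves the barrier, counted from the reactant at its lowest located minimum, by 0.7 kcal/mol, which counts as about the same.

B: And the next?

A: In electronic energy in the gas phase, the change from B3LYP-D3(BJ)/def2-SVP to PBE0-D3(BJ)/def2-SVP//B3LYP-D3(BJ)/def2-SVP raises the barrier, counted from the reactant at its lowest located minimum, by 2.3 kcal/mol.

B: Its partner?

A: In electronic energy in the gas phase, the change from B3LYP-D3(BJ)/def2-SVP to PBE0-D3(BJ)/def2-TZVP//B3LYP-D3(BJ)/def2-SVP moves the barrier, counted from the reactant at its lowest located minimum, by 0.6 kcal/mol, which counts as about the same.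

B: And the remaining one?

A: In electronic energy in the gas phase, the change from B3LYP-D3(BJ)/def2-SVP to ωB97X-D/def2-TZVP//B3LYP-D3(BJ)/def2-SVP raises the barrier, counted from the reactant at its lowest located minimum, by 2.8 kcal/mol.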